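`Br/[CH:1]=[CH:9]/[CH:4]=[CH2:6].Fc1ccc(C[CH:8]=[O:2])cc1`

Start with what hangs on the reacting atoms. In the diene, C1 carries the bromine and is double-bonded to C9. C9 is joined to C4, and C4 is double-bonded to C6, a bare methylene end. In the aldehyde, C8 carries one hydrogen, is double-bonded to O2, and is joined to a methylene group that leads to a para-fluorophenyl ring. The reaction as drawn is `Br/[CH:1]=[CH:9]/[CH:4]=[CH2:6].Fc1ccc(C[CH:8]=[O:2])cc1>>Fc1ccc(C[C@@H:8]2[CH2:6][CH:4]=[CH:9][C@H:1](Br)[O:2]2)cc1`. The step drawn here, read from left to right, is a hetero-Diels-Alder reaction of a diene with a heterodienophile.

Now read the product off the drawing. C6-C8 forms and C1-O2 forms, so a six-membered ring closes with oxygen in it. The bromine stays on C1, right beside the ring oxygen, and the fluorophenylmethyl group stays on C8. C4-C9 rises to a double bond. C6-C4 and C9-C1 each drop to a single bond, and C8-O2 drops to a single bond as well.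

At the saddle point, which is endo, the reacting atoms form a ring of six atoms. That saddle point and the minima on both sides were optimised at B3LYP-D3(BJ)/def2-SVP, and every other level here is a single point on those geometries. How high is the barrier to this step? How much does that number change from one level to the next? Unless something else is named, barriers are counted from the separated molecules and given in electronic energy, in the gas phase, at B3LYP-D3(BJ)/def2-SVP.

Start with the first single point: with B3LYP-D3(BJ)/def2-SVP as the reference, PBE0-D3(BJ)/def2-SVP//B3LYP-D3(BJ)/def2-SVP gives a barrier, counted from the separated molecules, that is 1.9 kcal/mol lower, in electronic energy in the gas phase. Then comes the second single point: with B3LYP-D3(BJ)/def2-SVP as the reference, ωB97M-V/def2-TZVP//B3LYP-D3(BJ)/def2-SVP gives a barrier, counted from the separated molecules, that is 6.7 kcal/mol higher, in electronic energy in the gas phase.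

So what height does a chemist write down for this step at each level? The barrier in electronic energy above the separated molecules in the gas phase, always with the saddle point and the minima on both sides as optimised at B3LYP-D3(BJ)/def2-SVP, comes to 16.1 kcal/mol at B3LYP-D3(BJ)/def2-SVP, 14.2 kcal/mol at PBE0-D3(BJ)/def2-SVP and 22.8 kcal/mol at ωB97M-V/def2-TZVP.

That leaves the other end of the path, the product. How much energy separates it from the starting molecules at each level? At the level of the geometry, the step has a reaction energy of -33.0 kcal/mol at B3LYP-D3(BJ)/def2-SVP in the gas phase, in electronic energy, between the separate, relaxed molecules of the two sides. The first single point has a reaction energy of -40.3 kcal/mol at PBE0-D3(BJ)/def2-SVP//B3LYP-D3(BJ)/def2-SVP in the gas phase, in electronic energy, between the separate, relaxed molecules of the two sides. The second single point has a reaction energy of -31.7 kcal/mol at ωB97M-V/def2-TZVP//B3LYP-D3(BJ)/def2-SVP in the gas phase, in electronic energy, between the separate, relaxed molecules of the two sides.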